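`N#C[CH:1]1[CH:9]=[CH:2][CH:4]=[CH:7]1>>N#C[C:1]1=[CH:9][CH:2]=[CH:4][CH2:7]1`

`FC(F)(F)[CH:1]1[CH:9]=[CH:2][CH:4]=[CH:7]1>>FC(F)(F)[C:1]1=[CH:9][CH:2]=[CH:4][CH2:7]1`

The two reactions shown share their class: either one, taken from left to right as drawn, is a [1,5]-sigmatropic hydrogen shift.

One group separates the two reactions: the cyano member bears a cyano group on C1, and the trifluoromethyl member bears a trifluoromethyl group there. The left-hand side of each reaction is a substituted five-membered carbon ring with two carbon-carbon double bonds. In this structure, C1 carries both the group and H1, and the double bonds are C9-C2 and C4-C7. The right-hand side of each reaction is an isomer with the former H1 on C7 and double bonds at C1-C9 and C2-C4. In both members, H1-C7 forms and H1-C1 breaks. C1-C9 and C2-C4 each rise to a double bond, while C9-C2 and C4-C7 each drop to a single bond. On both sides, the changed group sits directly on C1, an atom whose bonds change, and C1 is bonded to C7 in the ring.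

Reactants and products keep their gas-phase structures, and the solvent model is applied to these in a single-point calculation; a reaction energy is, for both members, the difference between the reactant and the product, each at its lowest located minimum, left-hand side subtracted from right-hand side; reaction energies are ranked with their signs, the more negative being the lower, and not ranked at 1.0 kcal/mol or less apart; what is compared throughout is the electronic reaction energy at B3LYP-D3(BJ)/def2-SVP. Taken in the gas phase, the reaction energy is -8.9 kcal/mol in the cyano member's case and -2.3 kcal/mol in the trifluoromethyl member's, so that the cyano member lies 6.6 kcal/mol lower. In a conductor-like polarizable continuum model of acetonitrile the reaction energy of the cyano member is -8.9 kcal/mol and that of the trifluoromethyl member -2.2 kcal/mol; the two differ by 6.7 kcal/mol, with the cyano member the lower. The trifluoromethyl member's reaction energy less the cyano member's equals the energy of an exchange on paper, in which the trifluoromethyl member's reaction runs forwards and the cyano member's backwards. The step from the gas phase to the conductor-like model of acetonitrile changes the reaction energy of the cyano member by 0.0 kcal/mol and that of the trifluoromethyl member by +0.1 kcal/mol; the difference reads +6.6 kcal/mol in the gas phase and +6.7 kcal/mol in the conductor-like model of acetonitrile and so changes by 0.1 kcal/mol. From 105 reactions of this class 146 pairs were formed and counted: one reaction energy shifts by 0.4 kcal/mol and a pair's difference by 0.3 kcal/mol (median sizes); in eight pairs out of ten the difference changes by 0.7 kcal/mol at most; for the 81 pairs that can be ranked in the gas phase, the ranking in the conductor-like model of acetonitrile is the same in 62, reversed in none and too close to call in 19; this pair was itself counted. If the pair is a new one of this class, the difference in the gas phase is kept as the estimate in the conductor-like model of acetonitrile, with 0.7 kcal/mol either way covering eight cases out of ten; of the 81 ranked pairs the ranking survives in 62; single reaction energies are shifted more, but less than twice as much: 0.4 kcal/mol against 0.3 kcal/mol in the median; the counts compare one setting with the other and give no verdict on the continuum model. Held against that rule, this pair's difference changes by 0.1 kcal/mol, within the rule's 0.7 kcal/mol; the ranking is the same both times: the cyano member lies lower in the gas phase and in the conductor-like model of acetonitrile.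

How often such an estimate holds was counted on some computed cases of the class; for further cases it may hold less often.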